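How close did the forecast made from the structures alone come to the calculation on this exchange of bonds, and in which direction was it off?

Let us take this patiently, starting from what the forecaster had in front of it. The forecaster could see the structures, the bonds that change, the level, the medium and what was asked. It could see no number of the calculation. So we begin where it began, with the reaction as drawn: `[H]/N=[CH:8]\[N:1](C)O.C[O:9][CH3:4]>>[H]/N=[CH:8]\[O:9]C.C[N:1](O)[CH3:4]`. Partner A is `C[O:9][CH3:4]`, which bears C4 and O9, and partner B is `[H]/N=[CH:8]\[N:1](C)O`, which bears N1 and C8. In partner A, C4 is a methyl carbon bonded to O9, and O9 carries a second methyl group. In partner B, C8 carries a hydrogen and a doubly bonded nitrogen, and a single bond joins it to N1, which also carries a methyl group and a hydroxy group. C4-O9 and N1-C8 break, and C4-N1 and O9-C8 form. The methyl carbon C4 thus moves from O9 to N1, and C8 moves from N1 to O9. On the product side, O9 is bonded to C8, and N1 carries C4 as a second methyl group beside its hydroxy group. At the transition state, the reacting atoms form a ring of four atoms.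

Now the reasoning from those structures. The forecaster reasoned that nothing in the structures would ease a ring of this kind. It argued that C4 would have no substituent to carry a developing positive charge. It expected C4 to pass through a tight arrangement with partial bonds to both heteroatoms. It judged that N1 and O9 would both be poor nucleophiles. The forecaster thought the conjugation at N1 would have to be broken, with the new conjugation to O9 only partly in place at the transition state. The forecaster concluded that all of this would have to be paid for in the barrier. On the shape, the forecaster reasoned that bond making and bond breaking would be coupled symmetrically, so the transition state should be central. It pictured C4-N1 as a methyl transfer midway between the two heteroatoms. It expected N1-C8 to be a bit shorter than C4-N1, since the trigonal C8 should keep stronger partial bonds.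

Now to the calculation, one item at a time. One convention comes ahead of any energy: the level is ωB97M-V/def2-TZVP//B3LYP-D3(BJ)/def2-SVP in the gas phase and the energies are given in electronic energy, unless something else is named; a barrier is counted from the complex of the two partners. The saddle point has a single imaginary frequency of 591i cm-1, and the path runs in one stage.

How high is the climb from the complex to that saddle point? With the saddle point and the minima on both sides kept as optimised at B3LYP-D3(BJ)/def2-SVP, the barrier in electronic energy above the complex of the two partners in the gas phase comes to 89.2 kcal/mol at B3LYP-D3(BJ)/def2-SVP, 94.5 kcal/mol at M06-2X/def2-TZVP and 91.5 kcal/mol at ωB97M-V/def2-TZVP. The blind forecast of 62.0 kcal/mol for the barrier in electronic energy above the complex of the two partners at ωB97M-V/def2-TZVP//B3LYP-D3(BJ)/def2-SVP in the gas phase was 29.5 kcal/mol too low. Across the whole exchange comes a reaction energy of -10.2 kcal/mol in electronic energy between the minima at the two ends of the path at ωB97M-V/def2-TZVP//B3LYP-D3(BJ)/def2-SVP in the gas phase.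

Where does the cost of the climb lie? The electronic distortion energy of partner A at B3LYP-D3(BJ)/def2-SVP in the gas phase, 78.6 kcal/mol, is larger than that of partner B, 11.4 kcal/mol. Against that stands an electronic interaction energy of -6.8 kcal/mol between the two distorted partners at the transition state at B3LYP-D3(BJ)/def2-SVP in the gas phase.

A word on the terms for what comes next. By bond order is meant the Wiberg bond order in the IAO basis, by charge the IAO charge, at B3LYP-D3(BJ)/def2-SVP. Charge passes between the two molecules: partner B has given up 0.18 e of charge at the transition state, and partner A has taken up 0.18 e of charge at the transition state. On the frontier orbitals, the gap from the HOMO of partner A to the LUMO of partner B at B3LYP-D3(BJ)/def2-SVP, 7.5 eV, is smaller than the gap from the HOMO of partner B to the LUMO of partner A at B3LYP-D3(BJ)/def2-SVP, 8.0 eV.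

Next, the geometry, one bond at a time. Two distances frame the bond from C4 to N1: a C4-N1 distance of 1.45 Å at the product end of the path and a C4-N1 distance of 2.03 Å at the transition state. The forecast of 2.08 Å for C4-N1 was 0.05 Å too long, which counts as a hit. For the bond from N1 to C8, the pair is an N1-C8 distance of 1.39 Å at the reactant end of the path and an N1-C8 distance of 1.47 Å at the transition state. The forecast of 1.95 Å for N1-C8 was 0.48 Å too long. The other two bonds at the saddle point show a C4-O9 distance of 2.03 Å and an O9-C8 distance of 2.14 Å.

How far has each bond come at that point? C4-O9 has made 56% of its change in bond order, and C4-N1 has made 43% of its change in bond order. For the bonds at C8, N1-C8 has made 18% of its change in bond order, and O9-C8 has made 16% of its change in bond order. The four forming and breaking bonds have made 33% of their change in bond order on average. The blind forecast that the transition state would be central does not hold: the transition state is early.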